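The azide `C=CC[N:8]=[N+:6]=[N-:9]` carries an allyl group on N8, N6 stands in the middle of the azide, and N9 at the other end bears no substituent. The alkene `C/[CH:7]=[CH:2]/CO` has a methyl group on C7 and a hydroxymethyl group on C2, with one hydrogen on each of these two carbons. The two ends of the azide can meet the two alkene carbons in two ways. Path 2 joins N8 to C2 and N9 to C7: `C=CC[N:8]=[N+:6]=[N-:9].C/[CH:7]=[CH:2]/CO>>C=CC[N:8]1[N:6]=[N:9][C@H:7](C)[C@H:2]1CO`. Path 1 crosses the pairing, with N8-C7 and N9-C2 as the new bonds: `C=CC[N:8]=[N+:6]=[N-:9].C/[CH:7]=[CH:2]/CO>>C=CC[N:8]1[N:6]=[N:9][C@H:2](CO)[C@H:7]1C`. In path 2, C2-C7 drops to a single bond and N8-N6 drops to a single bond. In path 1, C7-C2 drops to a single bond and N8-N6 drops to a single bond. Each product holds a ring of five atoms: N8, N6, N9, C2 and C7. The paths differ only in which carbon each end of the azide takes.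

The forecaster reasoned that the electronic bias between the two paths would be weak. It reasoned that the substituted N8 would meet C2 and its hydroxymethyl group less readily than C7 and its methyl group. The forecaster judged that C7 would be slightly richer in electrons and that the terminal N9 would pair better with C2. The forecaster argued that the hydroxyl of the hydroxymethyl group on C2 could reach the lone pairs of N9 and N6 in path 1 and that no such contact would be open to it in path 2. The forecaster expected that path 1 would have the lower barrier and judged that the gap would be small.

Energies are given in electronic energy at ωB97M-V/def2-TZVP//B3LYP-D3(BJ)/def2-SVP in the gas phase and a barrier is counted from the separated molecules, unless something else is named. The blind forecast that path 1 would have the lower barrier does not hold: the barrier in electronic energy above the separated molecules at ωB97M-V/def2-TZVP//B3LYP-D3(BJ)/def2-SVP in the gas phase on path 1, 19.0 kcal/mol, is higher than that on path 2, 17.7 kcal/mol. On the size of the gap, the blind forecast of 1.5 kcal/mol for the gap by which path 1 would lie below the other, both barriers taken in electronic energy above the separated molecules at ωB97M-V/def2-TZVP//B3LYP-D3(BJ)/def2-SVP in the gas phase, came out 2.8 kcal/mol too large. Set side by side, the barrier in electronic energy above the separated molecules at ωB97M-V/def2-TZVP//B3LYP-D3(BJ)/def2-SVP in the gas phase of path 2 lies 1.3 kcal/mol below that of path 1. Path 2 is favoured over path 1, of the paths computed.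

The next question concerns the two saddle points themselves. At each transition state the reacting atoms N8, N6, N9, C2 and C7 form a ring of five atoms. For the comparison of these structures, bond orders are Wiberg bond orders in the IAO basis, at B3LYP-D3(BJ)/def2-SVP. In the optimised structure of path 2, N8-C2 at the transition state of path 2, 2.18 Å, is longer than N9-C7, 2.13 Å. In the optimised structure of path 1, N8-C7 at the transition state of path 1, 2.17 Å, and N9-C2, 2.18 Å, are about the same. As for the position along the reaction coordinate, the transition state is early in both paths. On how far the bond changes have gone, the two paths are about the same in the mean share of their change in bond order that the two forming bonds have made and the synchronicity, all at the transition state.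

Each path ends in its own ring, and the allyl double bond stays as drawn in both products. The two products differ in which ring carbon bears which group: in `C=CC[N:8]1[N:6]=[N:9][C@H:7](C)[C@H:2]1CO` the hydroxymethyl group stands on the carbon bonded to N8, and in `C=CCN1N=N[C@H](CO)[C@H]1C` the methyl group stands there. For these two products, the reaction energy in electronic energy between the separate, relaxed molecules of the two sides at ωB97M-V/def2-TZVP//B3LYP-D3(BJ)/def2-SVP in the gas phase on path 1, -34.9 kcal/mol, and that on path 2, -35.1 kcal/mol, are about the same. Beside the barriers already given stands a second pair: the barrier in electronic energy above the separated molecules at B3LYP-D3(BJ)/def2-SVP in the gas phase on path 1, 11.5 kcal/mol, and that on path 2, 10.8 kcal/mol, are about the same.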